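How high is the barrier of `Fc1ccccc1-c1cccc([C:6]2=[CH:10][C:2](=[O:7])[C:3](=[O:5])[O:8]2)c1>>Fc1ccccc1-c1cccc([C:6]([CH:10]=[C:2]=[O:7])=[O:8])c1.[C-:3]#[O+:5]`, and how far does that number differ from one level of theory to another?

Start with the bonds. Two have to break, O8-C3 and C3-C2, and nothing new has to be joined between atoms that were apart. The reactant's ring has five atoms: C6, C10, C2, C3 and O8. C3 sits between C2 and O8 and carries O5, so cutting both bonds takes C3 out of the ring, with O5 still on it, and the ring opens. O8-C6 rises to a double bond, C10-C6 drops to a single bond, C2-C10 rises to a double bond, and C3-O5 rises to a triple bond. The aryl group on C6 stays as drawn.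

The step drawn here, read from left to right, is a loss of carbon monoxide from a furan-2,3-dione to an alpha-oxoketene.

Two questions are open now. How high is the saddle point between these two ends? And what becomes of that height when the same structures go to other levels?

The saddle point and the minima on both sides were optimised at B3LYP-D3(BJ)/def2-SVP, and each other level here is a single point on those geometries. For all that comes now, the level is B3LYP-D3(BJ)/def2-SVP in the gas phase and the energies are given in electronic energy, unless something else is named; a barrier is counted from the reactant at its lowest located minimum.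

Take the shifts before the barriers themselves. Keep the functional and change the basis set. Going from B3LYP-D3(BJ)/def2-SVP to B3LYP-D3(BJ)/def2-TZVP//B3LYP-D3(BJ)/def2-SVP, in electronic energy in the gas phase, lowers the barrier, counted from the reactant at its lowest located minimum, by 3.1 kcal/mol. Next comes a different functional with a different basis set. Going from B3LYP-D3(BJ)/def2-SVP to M06-2X/6-311+G(d,p)//B3LYP-D3(BJ)/def2-SVP, in electronic energy in the gas phase, moves the barrier, counted from the reactant at its lowest located minimum, by 0.0 kcal/mol, which counts as about the same. Now a third functional, on the basis set we began with. Going from B3LYP-D3(BJ)/def2-SVP to PBE0-D3(BJ)/def2-SVP//B3LYP-D3(BJ)/def2-SVP, in electronic energy in the gas phase, raises the barrier, counted from the reactant at its lowest located minimum, by 6.3 kcal/mol. Keep that functional and take the other basis set. Going from B3LYP-D3(BJ)/def2-SVP to PBE0-D3(BJ)/def2-TZVP//B3LYP-D3(BJ)/def2-SVP, in electronic energy in the gas phase, raises the barrier, counted from the reactant at its lowest located minimum, by 4.1 kcal/mol. One level remains, again on the basis set we began with. Going from B3LYP-D3(BJ)/def2-SVP to ωB97X-D/def2-SVP//B3LYP-D3(BJ)/def2-SVP, in electronic energy in the gas phase, raises the barrier, counted from the reactant at its lowest located minimum, by 4.6 kcal/mol.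

Now the heights themselves, level by level, in the same order. On the geometries optimised at B3LYP-D3(BJ)/def2-SVP, the saddle point's and those of the minima on both sides, the barrier in electronic energy above the reactant at its lowest located minimum in the gas phase comes to 28.5 kcal/mol at B3LYP-D3(BJ)/def2-SVP, 25.4 kcal/mol at B3LYP-D3(BJ)/def2-TZVP, 28.4 kcal/mol at M06-2X/6-311+G(d,p), 34.7 kcal/mol at PBE0-D3(BJ)/def2-SVP, 32.5 kcal/mol at PBE0-D3(BJ)/def2-TZVP and 33.0 kcal/mol at ωB97X-D/def2-SVP.

What about the two ends of the step, once carbon monoxide has gone? For this step there is a reaction energy in electronic energy between the separate, relaxed molecules of the two sides at B3LYP-D3(BJ)/def2-SVP in the gas phase that comes to 22.4 kcal/mol, and next to it a reaction energy in electronic energy between the separate, relaxed molecules of the two sides at B3LYP-D3(BJ)/def2-TZVP//B3LYP-D3(BJ)/def2-SVP in the gas phase that comes to 16.0 kcal/mol. Then come a reaction energy in electronic energy between the separate, relaxed molecules of the two sides at M06-2X/6-311+G(d,p)//B3LYP-D3(BJ)/def2-SVP in the gas phase that comes to 14.0 kcal/mol and a reaction energy in electronic energy between the separate, relaxed molecules of the two sides at PBE0-D3(BJ)/def2-SVP//B3LYP-D3(BJ)/def2-SVP in the gas phase that comes to 30.2 kcal/mol. The remaining two are a reaction energy in electronic energy between the separate, relaxed molecules of the two sides at PBE0-D3(BJ)/def2-TZVP//B3LYP-D3(BJ)/def2-SVP in the gas phase that comes to 25.4 kcal/mol and a reaction energy in electronic energy between the separate, relaxed molecules of the two sides at ωB97X-D/def2-SVP//B3LYP-D3(BJ)/def2-SVP in the gas phase that comes to 22.5 kcal/mol.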